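`CC(=O)OC[C:3](=[O:8])[CH:7]=[C:5]=[O:6].[CH:9]#[CH:10]>>CC(=O)OC[c:3]1[o:8][cH:9][cH:10][c:5](=[O:6])[cH:7]1`

`CCC[C:3](=[O:8])[CH:7]=[C:5]=[O:6].[CH:9]#[CH:10]>>CCC[c:3]1[o:8][cH:9][cH:10][c:5](=[O:6])[cH:7]1`

Taken from left to right as drawn, the one reaction is a [4+2] cycloaddition of an alpha-oxoketene with an alkyne to a 4H-pyran-4-one and so is the other.

The single change between the two structures is the group on C3: an acetoxymethyl group in the acetoxymethyl member, a propyl group in the propyl member. The left-hand side of each reaction holds two molecules: an alpha-oxoketene, in which C3 bears the carbonyl oxygen O8 and is joined through C7 to the ketene carbon C5 with its oxygen O6, and an alkyne with the carbon atoms C9 and C10. The right-hand side holds one molecule, which contains a six-membered ring. That ring runs from O8 through C9, C10, C5 and C7 to C3, and O6 stands on C5 outside it. The right-hand side has two bonds that the left-hand side lacks: O8-C9 and C5-C10. No pair of bonded atoms is parted; what is gone is multiple bonding: O8-C3 drops to a single bond, C7-C5 drops to a single bond and C9-C10 drops to a double bond, while C3-C7 rises to a double bond. On each side the changed group sits directly on C3, an atom whose bonds change and a neighbour of both O8 and C7. The ester unit of the acetoxymethyl member stands further off, beyond the methylene carbon on C3, and the propyl chain extends two carbons beyond its carbon on C3.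

The reaction energies compared come from the single level B3LYP-D3(BJ)/def2-SVP, for the gas phase; both reaction energies are defined alike: the difference between the separate, relaxed molecules of the two sides, with the left-hand side subtracted; which member has the lower, that is the more negative, reaction energy is said only for differences above 1.0 kcal/mol; structures are not part of the comparison: reactants and products are those of B3LYP-D3(BJ)/def2-SVP, and so are the harmonic frequencies; in the zero-point-corrected energy each molecule's electronic energy is raised by the zero-point energy of its harmonic vibrations. In electronic energy the reaction energy of the acetoxymethyl member is -61.4 kcal/mol and that of the propyl member -64.9 kcal/mol; the difference comes to 3.5 kcal/mol, and the lower value belongs to the propyl member. For the reaction energy in the zero-point-corrected energy the calculation returns -55.1 kcal/mol for the acetoxymethyl member and -58.3 kcal/mol for the propyl member; the propyl member's reaction energy is the lower of the two, by 3.2 kcal/mol. The difference, the propyl member's reaction energy less the acetoxymethyl member's, is itself a reaction energy: that of a formal exchange, the propyl member's reaction run forwards and the acetoxymethyl member's run backwards. The step from electronic energy to the zero-point-corrected energy changes the reaction energy of the acetoxymethyl member by +6.3 kcal/mol and that of the propyl member by +6.6 kcal/mol: the difference goes from -3.5 kcal/mol to -3.2 kcal/mol, a change of 0.3 kcal/mol. In this class, where 333 pairs of 229 reactions are counted, a reaction energy shifts by 5.6 kcal/mol in the median, a difference by 0.1 kcal/mol (sizes only); eight in ten differences change by 0.3 kcal/mol at most; for the 217 pairs that can be ranked in electronic energy, the ranking in the zero-point-corrected energy is the same in 214, reversed in none and too close to call in 3; this pair is part of that count. Looking ahead to the next pair of this class, the difference in electronic energy is kept as the estimate in the zero-point-corrected energy, with 0.3 kcal/mol either way covering eight cases out of ten; the lower member stays the lower in 214 of 217 pairs that can be ranked; one reaction energy alone shifts by 5.6 kcal/mol in the median, at least double the 0.1 kcal/mol of a difference; the counts compare one setting with the other and give no verdict on the harmonic treatment. This pair's own difference changes by 0.3 kcal/mol between the two settings, within the rule's 0.3 kcal/mol; the propyl member stays the lower member, in electronic energy and in the zero-point-corrected energy.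

How often such an estimate holds was counted on some computed cases of the class; for further cases it may hold less often.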